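`[H]/N=C\[O:8][C:5](=[CH2:9])[CH:6](C)C`

C6-C9 has to be made and C6-C5 has to be broken in `[H]/N=C\[O:8][C:5](=[CH2:9])[CH:6](C)C>>[H]/N=C\[O+:8]=[C-:5]/[CH2:9][CH:6](C)C`: what barrier does this step have at two levels of theory, and where does it stand among steps of its kind? Sorted by what happens to the bonds, this step stands with steps that start from one molecule, from a public data set, recomputed alike, in which likewise a carbon-carbon bond forms, a carbon-carbon bond breaks, a carbon-oxygen single bond becomes a double bond and a carbon-carbon double bond becomes a single bond. In the steps of one class the same bonds change and the same ones share an atom; the members have at most 10 non-hydrogen atoms.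

The reactant is an open chain with no ring. Its O8 joins two carbons: C5 on one side and, on the other, a carbon that bears one hydrogen and a double bond to a nitrogen, which bears a hydrogen of its own. C5 bears no hydrogen; it is bonded to O8, to C6 by a single bond and to C9 by a double bond. C9 is a methylene end with two hydrogens. C6 is the branching carbon of an isopropyl group and bears one hydrogen and two methyl groups. C6-C5 breaks and C6-C9 forms, and the isopropyl group passes from C5 to the neighbouring C9. C5-O8 rises to a double bond and C5-C9 drops to a single bond. What is new in the product is the chain through C9, which now stands as a methylene between C5 and C6, and a pair of formal charges: plus on O8 and minus on C5, which now bears only O8 and C9.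

Electronic energies in the gas phase, barriers from the minimum at the reactant end of the path; both levels on geometries from B3LYP-D3(BJ)/def2-SVP. -0.7 kcal/mol: by so much this step's barrier moves from B3LYP/def2-SVP, 88.8 kcal/mol, to B3LYP-D3(BJ)/def2-SVP, 88.1 kcal/mol. The class's own record, 73 steps computed alike: a median move of -0.4 kcal/mol, eight of ten from -0.9 kcal/mol to +0.3 kcal/mol: this step lies inside that span. In the median the class hardly moves, by -0.4 kcal/mol: what matters is the allowance; for a next step of this class computed alike, add the class's median to its barrier at B3LYP/def2-SVP and allow 0.7 kcal/mol either way for the barrier at B3LYP-D3(BJ)/def2-SVP: the sum lay that near in eight of ten or more of the steps counted. If nothing is added, this step's barrier at B3LYP/def2-SVP is 0.7 kcal/mol off the one at B3LYP-D3(BJ)/def2-SVP; the sum with the median, 88.4 kcal/mol, is 0.3 kcal/mol off, within the allowance. This step belongs to the 73 steps counted.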